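`N[CH:8]=[N+:3]=[N-:7].C=[C:6]=[C:5]=N`

We have two bonds to make, C6-N7 and C8-C5, and here is the reaction on the board: `N[CH:8]=[N+:3]=[N-:7].C=[C:6]=[C:5]=N>>[H]/N=[C:5]1/[C:6](=C)[N:7]=[N:3][CH:8]1N`. Nothing breaks outright. C8-N3 drops to a single bond, and C5-C6 drops to a single bond, while N3 and N7 are drawn doubly bonded on both sides of the arrow.

Let us read the left side slowly. In one partner C8 carries the amino group and a hydrogen, and it is doubly bonded to N3, which is doubly bonded to N7. As drawn, N3 has the formal positive charge and N7 the formal negative charge. So C8 and N7 are the two ends of a chain of three atoms. In the other partner C6 is doubly bonded to a methylene end and to C5, and C5 is doubly bonded to a nitrogen that carries a hydrogen. C5 and C6 are neighbours, so joining them to the two ends of that chain closes a ring.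

On the right we count that ring: C5, C6, N7, N3 and C8, five atoms. The methylene end stays on C6, the nitrogen with its hydrogen stays on C5, and the amino group stays on C8. The formal charges are gone.

Now we take the path from the reactant end to the product end, and we agree on two conventions for the board. Energies are given in electronic energy at B3LYP-D3(BJ)/def2-SVP in the gas phase, unless something else is named, and a barrier is counted from the complex of the two partners. Also, by bond order is meant the Wiberg bond order in the IAO basis.

Look at the pairs C6 and N7, C8 and C5: at 4% of the stretch of the path in which the bonds change the electronic energy at B3LYP-D3(BJ)/def2-SVP in the gas phase is 11.7 kcal/mol above the complex of the two partners, with C6-N7 at 2.59 Å (bond order 0.06), C8-C5 at 2.62 Å (0.07).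

How high is the top of the climb? The calculation gives a barrier of 16.1 kcal/mol in electronic energy above the complex of the two partners at B3LYP-D3(BJ)/def2-SVP in the gas phase. Beside it stands a barrier of 18.2 kcal/mol in electronic energy above the complex of the two partners at ωB97M-V/def2-TZVP//B3LYP-D3(BJ)/def2-SVP in the gas phase.

Where on the path does that top lie? The transition state lies at 25% of the stretch of the path in which the bonds change, and judged by how far the bond changes have come, the transition state is early.

At what point of the stretch does each new bond pass the midpoint of its change? C6-N7 reaches half of its change at 52% of the stretch of the path in which the bonds change, and C8-C5 reaches half of its change at 42% of that stretch.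

Does the path break into separate stages? The path runs in one stage.

Now we look again at the pairs C6 and N7, C8 and C5: at 98% of the stretch of the path in which the bonds change the electronic energy at B3LYP-D3(BJ)/def2-SVP in the gas phase is 46.5 kcal/mol below the complex of the two partners, with C6-N7 at 1.57 Å (bond order 0.97), C8-C5 at 1.57 Å (0.92). At 98% of that stretch the path is not yet at its end: the energy there lies 8.2 kcal/mol above the minimum at the product end of the path. For the whole step the calculation finds a -54.7 kcal/mol reaction energy in electronic energy between the minima at the two ends of the path at B3LYP-D3(BJ)/def2-SVP in the gas phase.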